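`FC(F)(F)[C@H:3]([CH:1]=[CH2:5])[C@H:2](c1ccccc1)[CH:8]=[CH2:7]`

I start with what the drawing gives me. C3 carries the trifluoromethyl group and C2 carries a phenyl ring. These two atoms are bonded to each other. Each also bears a vinyl arm: C5-C1 sits on C3, and C8-C7 sits on C2. Here is the step: `FC(F)(F)[C@H:3]([CH:1]=[CH2:5])[C@H:2](c1ccccc1)[CH:8]=[CH2:7]>>FC(F)(F)/[CH:3]=[CH:1]\[CH2:5][CH2:7]/[CH:8]=[CH:2]/c1ccccc1`. As drawn, from left to right, this step is a Cope rearrangement.

I read the changes off the drawing. C5-C7 forms. C3-C2 breaks. C5-C1 drops to a single bond, and so does C8-C7. C1-C3 rises to a double bond, and so does C2-C8. The product is an open chain with the trifluoromethyl group at one end and the phenyl ring at the other. At the transition state the reacting atoms form a ring of six, a boat.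

Now the forecast, kept apart from any number. From these structures one would expect the making and the breaking to share a single transition state, with no intermediate between them. The forecaster reasoned that the phenyl ring would ease the loosening of C3-C2. It reasoned that the trifluoromethyl group would favour a place on an unsaturated carbon, which is probably mistaken, as this group does little to stabilise an alkene. On that reasoning, both groups should push C3-C2 to break ahead of C5-C7. The forecaster argued that two new conjugated alkenes would release a large amount of energy, but it was mistaken to call both conjugated: only C2-C8 is, with the phenyl ring. On the forecaster's premise, that release should pull the transition state toward the reactant side, and an early transition state would be the result. The forecaster reasoned that a boat would hold the two allyl halves in a poorer geometry than a chair. It judged that this cost and the help from the substituents should both shape the barrier.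

I commit to those expectations and turn to the calculation. Energies are given in electronic energy at B3LYP-D3(BJ)/def2-SVP in the gas phase and a barrier is counted from the minimum at the reactant end of the path, unless something else is named. By bond order is meant the Wiberg bond order in the IAO basis, by charge the IAO charge.

I watch C5-C7 and C3-C2 along the path. Once 2% of the stretch of the path in which the bonds change lies behind, the electronic energy at B3LYP-D3(BJ)/def2-SVP in the gas phase has come to 14.5 kcal/mol above the minimum at the reactant end of the path; C5-C7 measures 2.82 Å (bond order 0.02), C3-C2 measures 1.73 Å (0.85).

How high is the top? The calculation puts the climb at a 41.4 kcal/mol barrier at ωB97M-V/def2-TZVP//B3LYP-D3(BJ)/def2-SVP in the gas phase, in electronic energy, above the minimum at the reactant end of the path. The path's own figure is a 31.1 kcal/mol barrier at B3LYP-D3(BJ)/def2-SVP in the gas phase, in electronic energy, above the minimum at the reactant end of the path. The blind forecast of 31.0 kcal/mol for the barrier in electronic energy above the minimum at the reactant end of the path at B3LYP-D3(BJ)/def2-SVP in the gas phase proved 0.1 kcal/mol too low, which counts as a hit.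

Where does the transition state lie? The transition state comes at 51% of the stretch of the path in which the bonds change. The blind forecast that the transition state would be early does not hold: the two forming and breaking bonds have made 48% of their change in bond order at the transition state, on average: by that measure (under 40% early, over 60% late) it is central; where it lies on the way, in per cent of the stretch, is another measure.

Do C3-C2 and C5-C7 change together or one after the other? C3-C2 has made half of its change by 40% of the stretch of the path in which the bonds change, and C5-C7 has made half of its change by 64% of that stretch. The blind forecast that C3-C2 would change before C5-C7 along the path holds: along the path C3-C2 changes before C5-C7. At the transition state, C3-C2 is further along than C5-C7.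

How many stages does the path have? The blind forecast that the path would run in one stage holds: the path has a single stage.

Past the saddle point I read C5-C7 and C3-C2 again. Once 74% of the stretch of the path in which the bonds change lies behind, the electronic energy at B3LYP-D3(BJ)/def2-SVP in the gas phase has come to 25.3 kcal/mol above the minimum at the reactant end of the path; C5-C7 measures 2.06 Å (bond order 0.64), C3-C2 measures 2.54 Å (0.11). At 74% of that stretch the path is not yet at its end: the energy there lies 31.0 kcal/mol above the minimum at the product end of the path. The step has a reaction energy of -5.7 kcal/mol at B3LYP-D3(BJ)/def2-SVP in the gas phase, in electronic energy, between the minima at the two ends of the path.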